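On the left side of the step, `CO/[CH:2]=[CH:5]/[CH2:8][B:1](OC)OC` carries a methoxy group on C2, one end of its C2-C5 double bond, and a boron atom, B1, on the methylene carbon C8 attached to C5; B1 bears two methoxy groups of its own. Its partner, `[CH2:7]=[O:4]`, is formaldehyde, with C7 doubly bonded to O4 and two hydrogens on C7. The right side holds one molecule, `CO[C@H:2]([CH:5]=[CH2:8])[CH2:7][O:4][B:1](OC)OC`. As drawn, from left to right, this step is an allylboration of an aldehyde.

Two bonds are new on the product side: C2-C7, which joins the methoxy-bearing carbon to the formaldehyde carbon, and B1-O4, which joins boron to the formaldehyde oxygen. One bond is gone, C8-B1. The boron passes from carbon to oxygen and ends with three oxygens around it: O4 and the two methoxy oxygens. C2-C5 drops to a single bond, C5-C8 rises to a double bond, and O4-C7 drops to a single bond. C8, a methylene carbon on the left, ends as the terminal carbon of a vinyl group on C2. In the product, C2 carries four different groups: hydrogen, the methoxy group, that vinyl group and C7. It is drawn with one defined configuration. C7 is a methylene carbon between C2 and O4.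

By reaction energy is meant the difference between the separate, relaxed molecules of the two sides; one set of geometries, optimised at B3LYP-D3(BJ)/def2-SVP, serves both levels; the comparison is of electronic energies in the gas phase. This step's reaction energy reads -48.2 kcal/mol at B3LYP-D3(BJ)/def2-SVP and -42.0 kcal/mol at B3LYP-D3(BJ)/def2-TZVP, a shift of +6.2 kcal/mol. In this class, with 98 steps counted, the shift has a median of +6.1 kcal/mol, eight of ten from +5.1 kcal/mol to +6.9 kcal/mol; this step is among those counted and lies inside that span. Given a further step of the class, the class's rule gives its reaction energy at B3LYP-D3(BJ)/def2-TZVP as the one at B3LYP-D3(BJ)/def2-SVP plus 6.1 kcal/mol, usually to within 1.0 kcal/mol, that span's farthest reach from its median; the margin is on the shift between the two levels alone, not on how accurate either level is. Worked on this step, -48.2 kcal/mol plus 6.1 kcal/mol makes -42.1 kcal/mol, against -42.0 kcal/mol at B3LYP-D3(BJ)/def2-TZVP; the difference, 0.1 kcal/mol, is inside the margin.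

How often such an estimate holds was counted on some computed cases of the class; for further cases it may hold less often.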